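Two molecules meet at this fork: `O=[C:7](O)[O:8]O` and `C=[CH:3]C`. In the former, C7 carries a doubly bonded oxygen, a hydroxyl group and O8, and O8 carries a second hydroxyl group. In the latter, C3 is the middle carbon of the three, bearing H3, a methyl group and a doubly bonded methylene group. Both channels break the same two bonds, C3-H3 and C7-O8. What differs is the pair of new bonds among these four atoms.

In channel 1, drawn as `O=[C:7](O)[O:8]O.C=[CH:3]C>>C=[C:3](C)[C:7](=O)O.O[OH:8]`, C3-C7 forms and H3-O8 forms. The products are `C=[C:3](C)[C:7](=O)O`, with C7 bonded to C3, and `O[OH:8]`, with the former H3 on O8.

In channel 2, drawn as `O=[C:7](O)[O:8]O.C=[CH:3]C>>C=[C:3](C)[O:8]O.O=[CH:7]O`, H3-C7 forms and C3-O8 forms. The products are `C=[C:3](C)[O:8]O`, with O8 on C3, and `O=[CH:7]O`, with the former H3 on C7. The two channels swap partners: C3 bonds to C7 in one and to O8 in the other, and H3 bonds to O8 in one and to C7 in the other. The oxygen-oxygen bond at O8 stays in both.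

In each channel the reacting atoms C3, H3, C7 and O8 form a ring of four atoms at the transition state.

A note on terms: by bond order is meant the Wiberg bond order in the IAO basis, by charge the IAO charge, at B3LYP-D3(BJ)/def2-SVP on the data set's geometries.

Three things are open. How far has each of the four bonds come at each saddle point? How high is each barrier? And in what do the two saddle points differ?

Take channel 1 and its two new bonds: how far have they come? Here C3-C7 has made 56% of its change in bond order at the transition state of channel 1, and H3-O8 has made 27% of its change in bond order. Set side by side, C3-C7 is further along than H3-O8 at the transition state of channel 1.

And the two bonds that break in channel 1? Here C3-H3 has made 46% of its change in bond order at the transition state of channel 1, and C7-O8 has made 48% of its change in bond order. Beside the new bond to H3, at the transition state of channel 1, H3-O8 is less advanced than C7-O8.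

In channel 2 the same question goes to H3-C7 and C3-O8. Here H3-C7 has made 62% of its change in bond order at the transition state of channel 2, and C3-O8 has made 32% of its change in bond order. Set side by side, at the transition state of channel 2, C3-O8 is less advanced than H3-C7.

The bonds that break in channel 2 come next. Here C3-H3 has made 66% of its change in bond order at the transition state of channel 2, and C7-O8 has made 43% of its change in bond order. On the two bonds that share H3: at the transition state of channel 2, C3-H3 and H3-C7 are about equally far along.

How high does each saddle point stand? Energies enter here: what follows is electronic energy at B3LYP-D3/TZVP in the gas phase wherever nothing else is named, with each barrier counted from the separate reactants, each as the data set optimised it on its own. The energies are the RGD1 data set's own, at B3LYP-D3/TZVP; the set assigned each saddle point to its reaction with a trained classifier and reports no path followed from any of them at a DFT level; bond orders and charges are ours, at B3LYP-D3(BJ)/def2-SVP on the data set's geometries. Each channel has its barrier, and the calculation gives the pair: from channel 1 to channel 2 the barrier in electronic energy at B3LYP-D3/TZVP in the gas phase (above the separate reactants, each as the data set optimised it on its own) goes up by 16.0 kcal/mol, from 67.5 kcal/mol to 83.5 kcal/mol. No winner is named among these channels: the data set holds further channels from this reactant that are not told here.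

What of the two sides of each reaction, apart from the saddle points? In the calculation, the reaction energy in electronic energy at B3LYP-D3/TZVP in the gas phase (between the molecules of the two sides, each as the data set optimised it on its own) on channel 1, -0.8 kcal/mol, is lower than that on channel 2, 9.6 kcal/mol.

Where does each saddle point stand between the reactants and the products? The transition state is central in both channels.

C7-O8 breaks in both channels: what charges do its two atoms carry at the two saddle points? The charge on O8 at the transition state of channel 1, -0.31 e, is more negative than that at the transition state of channel 2, -0.24 e, and the charge on C7 at the transition state of channel 1, 0.59 e, is more positive than that at the transition state of channel 2, 0.51 e.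

The other bond broken in both channels is C3-H3. The share of its change in bond order that C3-H3 has made at the transition state of channel 1, 46%, is smaller than that at the transition state of channel 2, 66%.

Does the barrier go along with that share for C3-H3 in this pair?

In this pair the lower barrier in electronic energy at B3LYP-D3/TZVP in the gas phase goes with the smaller share of its change in bond order that C3-H3 has made at the transition state.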